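`c1coc([S@@:3]([CH2:5][CH:1]=[CH2:6])=[O:4])c1`

Let us begin with what is on the board. The sulfur S3 carries three groups: a furan ring, attached at the ring carbon next to the ring oxygen; the oxygen O4; and the methylene carbon C5. C5 is joined to C1, and C1 is double-bonded to the terminal carbon C6. So O4 sits on the sulfur, and the far end of the allyl chain is C6. The step we have drawn is `c1coc([S@@:3]([CH2:5][CH:1]=[CH2:6])=[O:4])c1>>c1coc([S:3][O:4][CH2:6][CH:1]=[CH2:5])c1`. Reading across, C6-O4 forms and C5-S3 breaks in the same step. C1-C5 rises to a double bond, C6-C1 drops to a single bond, and S3-O4 drops to a single bond. On the right, S3 has two neighbours, the ring carbon and O4, and C5 is now the terminal methylene.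

The step drawn here, read from left to right, is a [2,3]-sigmatropic rearrangement of an allylic sulfoxide or selenoxide (the Mislow-Evans type).

We optimise the saddle point and the minima on both sides at B3LYP-D3(BJ)/def2-SVP, and every other level we talk about today is a single point on those geometries. At that saddle point the reacting atoms S3, O4, C6, C1 and C5 form a ring of five atoms. Now we have something to ask. How high does the saddle point stand above the reactant at the geometry's own level? If we leave the structures alone and change the level, by how much does the barrier differ, and in which direction? And what happens to the energy between the reactant and the product?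

We fix our convention here: unless something else is named, an energy here is an electronic energy at B3LYP-D3(BJ)/def2-SVP in the gas phase and a barrier is counted from the reactant at its lowest located minimum. We take the shifts ahead of the barriers themselves. For a first single point on these structures, with B3LYP-D3(BJ)/def2-SVP as the reference, M06-2X/6-311+G(d,p)//B3LYP-D3(BJ)/def2-SVP gives a barrier, counted from the reactant at its lowest located minimum, that is 7.2 kcal/mol higher, in electronic energy in the gas phase. For a second functional on that same basis set, with B3LYP-D3(BJ)/def2-SVP as the reference, ωB97X-D/6-311+G(d,p)//B3LYP-D3(BJ)/def2-SVP gives a barrier, counted from the reactant at its lowest located minimum, that is 8.0 kcal/mol higher, in electronic energy in the gas phase. For that second functional on another basis set, with B3LYP-D3(BJ)/def2-SVP as the reference, ωB97X-D/def2-SVP//B3LYP-D3(BJ)/def2-SVP gives a barrier, counted from the reactant at its lowest located minimum, that is 6.3 kcal/mol higher, in electronic energy in the gas phase. And for that second functional on a third basis set, with B3LYP-D3(BJ)/def2-SVP as the reference, ωB97X-D/def2-TZVP//B3LYP-D3(BJ)/def2-SVP gives a barrier, counted from the reactant at its lowest located minimum, that is 12.9 kcal/mol higher, in electronic energy in the gas phase.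

Now the barriers themselves, in the same order, with the geometry's own level at the head. Level after level on the same structures (the saddle point and the minima on both sides, from B3LYP-D3(BJ)/def2-SVP), the barrier in electronic energy above the reactant at its lowest located minimum in the gas phase reads 10.9 kcal/mol at B3LYP-D3(BJ)/def2-SVP, 18.1 kcal/mol at M06-2X/6-311+G(d,p), 18.9 kcal/mol at ωB97X-D/6-311+G(d,p), 17.2 kcal/mol at ωB97X-D/def2-SVP and 23.8 kcal/mol at ωB97X-D/def2-TZVP.

Next we turn to the other end of the step, the product set against the reactant, and we keep the same order on the board. The geometry's own level has a reaction energy of -13.9 kcal/mol between the reactant and the product, each at its lowest located minimum, in electronic energy at B3LYP-D3(BJ)/def2-SVP in the gas phase. For the first single point we write down a reaction energy of -13.6 kcal/mol between the reactant and the product, each at its lowest located minimum, in electronic energy at M06-2X/6-311+G(d,p)//B3LYP-D3(BJ)/def2-SVP in the gas phase. The second functional on that basis set carries a reaction energy of -11.2 kcal/mol between the reactant and the product, each at its lowest located minimum, in electronic energy at ωB97X-D/6-311+G(d,p)//B3LYP-D3(BJ)/def2-SVP in the gas phase. On the next basis set we write a reaction energy of -14.9 kcal/mol between the reactant and the product, each at its lowest located minimum, in electronic energy at ωB97X-D/def2-SVP//B3LYP-D3(BJ)/def2-SVP in the gas phase. The third basis set closes the column with a reaction energy of -2.6 kcal/mol between the reactant and the product, each at its lowest located minimum, in electronic energy at ωB97X-D/def2-TZVP//B3LYP-D3(BJ)/def2-SVP in the gas phase.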